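`C[C:6](C)=[N+:5]=[N-:8].C/[CH:1]=[CH:7]/C>>C[C:6]1(C)[N:5]=[N:8][C@H:7](C)[C@H:1]1C`

`C[C:6](C)=[N+:5]=[N-:8].CS(=O)(=O)/[CH:7]=[CH:1]/C>>CS(=O)(=O)[C@@H:7]1[N:8]=[N:5][C:6](C)(C)[C@H:1]1C`

The two reactions shown share their class: either one, taken from left to right as drawn, is a 1,3-dipolar cycloaddition of a diazo compound to an alkene.

One group separates the methyl member from the methylsulfonyl member: the group on C7 is a methyl group in the first and a methylsulfonyl group, attached through its sulfur, in the second. The left-hand side of each reaction has two separate molecules. One is the diazo compound, in which C6 carries two methyl groups and is doubly bonded to N5, and N5 is doubly bonded to the end nitrogen N8. N5 has a formal positive charge and N8 a formal negative charge. The other molecule is the alkene, with C1 doubly bonded to C7. The right-hand side has one molecule, a neutral five-membered ring of C6, N5, N8, C7 and C1. In both reactions, the right-hand side has two bonds that the left-hand side lacks: C6-C1 and N8-C7. No bond is gone outright. C6-N5 drops to a single bond, and C1-C7 drops to a single bond. The changed group therefore stands directly on an atom whose bonds change: on the left, C7 is an alkene carbon; on the right, it is a ring carbon bonded to N8.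

The level B3LYP-D3(BJ)/def2-SVP and electronic energy are common to the four reaction energies; the four numbers rest on the structures optimised in the gas phase; a reaction energy is, for both members, the difference between the separate, relaxed molecules of the two sides, left-hand side subtracted from right-hand side; lower means further towards the negative; at 1.0 kcal/mol or less apart, two reaction energies are too close to call.

For the reaction energy in the gas phase the calculation returns -35.2 kcal/mol for the methyl member and -38.3 kcal/mol for the methylsulfonyl member; the methylsulfonyl member's reaction energy is the lower of the two, by 3.1 kcal/mol.

In a conductor-like polarizable continuum model of toluene, -36.3 kcal/mol is computed as the reaction energy of the methyl member, -37.7 kcal/mol as that of the methylsulfonyl member; the methylsulfonyl member's reaction energy is the lower of the two, by 1.4 kcal/mol.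

The difference, the methylsulfonyl member's reaction energy less the methyl member's, is itself a reaction energy: that of a formal exchange, the methylsulfonyl member's reaction run forwards and the methyl member's run backwards.

The shifts from the gas phase to the conductor-like model of toluene are -1.1 kcal/mol (the methyl member) and +0.6 kcal/mol (the methylsulfonyl member); the difference between the two changes by 1.7 kcal/mol, from -3.1 kcal/mol to -1.4 kcal/mol.

From 150 reactions of this class 132 pairs were formed and counted: a reaction energy shifts by 0.9 kcal/mol in the median, a difference by 0.3 kcal/mol (sizes only); eight in ten differences change by 0.7 kcal/mol at most; of 92 pairs with a lower member in the gas phase, that member is still the lower in the conductor-like model of toluene in 88, the other one in none, and the call is too close in 4; this pair was itself counted.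

For a pair of the class that was not counted, the difference in the conductor-like model of toluene can be put equal to the one in the gas phase, a rule that is off by 0.7 kcal/mol or less eight times out of ten; in 88 of the 92 ranked pairs the lower member stays the same; single reaction energies are shifted at least twice as much, 0.9 kcal/mol against 0.3 kcal/mol in the median; what is measured is the change of medium, not the error of the continuum model.

For this pair the rule is off by 1.7 kcal/mol, a miss outside the 0.7 kcal/mol that covers eight pairs in ten; and the methylsulfonyl member keeps the lower reaction energy from the gas phase to the conductor-like model of toluene.

How often such an estimate holds was counted on some computed cases of the class; for further cases it may hold less often.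

On the same geometries the more reliable ωB97M-V/def2-TZVP gives gas-phase reaction energies of -42.9 kcal/mol for the methyl member and -42.4 kcal/mol for the methylsulfonyl member. By those values the two reaction energies are too close to rank. In toluene, by the same solvent shifts as above, they become -44.0 kcal/mol for the methyl member and -41.8 kcal/mol for the methylsulfonyl member, so there the methyl member has the lower reaction energy, the reverse of the order found above.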